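`Br[C:6]([CH:9]=[CH2:5])=[CH2:3].C1CC1[CH:1]=[O:7]>>Br[C:6]1=[CH:9][CH2:5][C@@H:1](C2CC2)[O:7][CH2:3]1`

`Br[C:6]([CH:9]=[CH2:5])=[CH2:3].CC[CH:1]=[O:7]>>CC[C@@H:1]1[CH2:5][CH:9]=[C:6](Br)[CH2:3][O:7]1`

Read from left to right, both reactions drawn here are of one class: each is a hetero-Diels-Alder reaction of a diene with a heterodienophile.

The single change between the two structures is the group on C1: a cyclopropyl ring in the cyclopropyl member, an ethyl chain in the ethyl member. The heterodienophile is an aldehyde in each case, cyclopropanecarbaldehyde in the cyclopropyl member and propanal in the ethyl member, with C1 as its carbonyl carbon and O7 as its carbonyl oxygen. The varied group therefore sits directly on a reacting atom, one that gains a bond in the reaction. The diene is the same molecule in both members: a four-carbon chain running C3, C6, C9, C5, with double bonds at C6-C3 and C5-C9, bromine on C6, and methylene ends at C3 and C5. In both members two bonds form, C5-C1 and C3-O7, and no bond is drawn as breaking. C1-O7 drops to a single bond, C5-C9 drops to a single bond, C6-C3 drops to a single bond, and C9-C6 rises to a double bond. Each product is a dihydropyran, a six-membered ring of O7, C1, C5, C9, C6 and C3, with bromine on C6 and the varied group on C1.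

The two barriers have the same kind of zero: the separated molecules; electronic energy and the gas phase apply to every barrier here; the geometries come from B3LYP-D3(BJ)/def2-SVP for both levels; gaps of 1.0 kcal/mol or less are left uncalled.

At B3LYP-D3(BJ)/def2-SVP one finds a barrier of 26.0 kcal/mol for the cyclopropyl member and of 24.3 kcal/mol for the ethyl member; the gap is 1.7 kcal/mol, and the lower barrier is the ethyl member's.

At ωB97M-V/def2-TZVP the barrier is 30.8 kcal/mol for the cyclopropyl member and 29.2 kcal/mol for the ethyl member, a gap of 1.6 kcal/mol with the ethyl member as the lower.

From B3LYP-D3(BJ)/def2-SVP to ωB97M-V/def2-TZVP the cyclopropyl member's barrier moves by +4.8 kcal/mol and the ethyl member's by +4.9 kcal/mol; taken as the ethyl member's barrier less the cyclopropyl member's, the gap is -1.7 kcal/mol at B3LYP-D3(BJ)/def2-SVP and -1.6 kcal/mol at ωB97M-V/def2-TZVP, a move of 0.1 kcal/mol.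

Taking the counted pairs of the class together, 509 pairs of 516 reactions, barriers move by 5.1 kcal/mol in the median, gaps by 0.5 kcal/mol, each taken without its sign; in eight of ten pairs the gap moves by 0.9 kcal/mol at most; 357 of the pairs have a gap that is called at B3LYP-D3(BJ)/def2-SVP: at ωB97M-V/def2-TZVP the order is kept in 331 of these, turned round in 1 and too close to call in 25; this pair is among those counted.

When a further pair of the class is taken up, the estimate of the gap at ωB97M-V/def2-TZVP is the gap at B3LYP-D3(BJ)/def2-SVP, to within 0.9 kcal/mol in eight cases of ten; a barrier by itself moves by 5.1 kcal/mol in the median, at least twice as far as a gap (0.5 kcal/mol); the 0.9 kcal/mol comes from the spread of the gaps' moves and says nothing of the error of either level.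

Here the gap moves by 0.1 kcal/mol, which is within the allowance of 0.9 kcal/mol; the pair's order holds: the ethyl member has the lower barrier at B3LYP-D3(BJ)/def2-SVP and at ωB97M-V/def2-TZVP.

How often such an estimate holds was counted on some computed cases of the class; for further cases it may hold less often.

Each member's transition state is the exo one; the endo paths are not compared here.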